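`F[C:7]F.FC(F)(F)[C:6]#[C:9]c1cccc(Cl)c1`

Three carbon atoms carry this case. C7 bears two fluorine atoms and no other substituent. C6 bears a trifluoromethyl group, C9 bears a meta-chlorophenyl ring, and the two are joined to each other by a triple bond. The step is drawn as `F[C:7]F.FC(F)(F)[C:6]#[C:9]c1cccc(Cl)c1>>FC(F)(F)[C:6]1=[C:9](c2cccc(Cl)c2)[C:7]1(F)F`. The step drawn here, read from left to right, is an addition of a singlet carbene to an alkyne (a cyclopropene forms). Two bonds form, C7-C6 and C7-C9, and the drawn product holds a three-membered ring.

From the structures one would expect the two fluorine atoms on C7 to feed lone-pair density into its empty p orbital, giving a stabilized, electrophilic carbene. The forecaster reasoned that the trifluoromethyl group and the aryl ring would both draw density from the triple bond. It reasoned that such a triple bond would be a poor donor toward this carbene. A cyclopropene should also offer less thermodynamic pull than a cyclopropane would. The forecaster expected a barrier above those of the additions of the parent methylene to simple alkenes. The carbene was thought to lean toward one alkyne carbon and then rock to close the second bond. The forecaster reasoned that C9 would be the better site for developing positive character, since its aryl ring could delocalize charge. It concluded that C7-C9 should therefore form ahead of C7-C6, but this reasoning is mistaken: positive character develops on C9 when an electrophile bonds first to C6. The forecaster expected the path to run in one stage through a single transition state, with no intermediate. That transition state should be central.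

For the numbers that now come, the level is B3LYP-D3(BJ)/def2-SVP in the gas phase, the energies are given in electronic energy and a barrier is counted from the complex of the two partners, unless something else is named. For the bonds, the charges are IAO charges and the bond orders are of Wiberg's kind, in the IAO basis. The atoms to watch are C7, C6 and C9. 25% into the stretch of the path in which the bonds change, the electronic energy at B3LYP-D3(BJ)/def2-SVP in the gas phase stands at 4.1 kcal/mol above the complex of the two partners; C7-C6 is 2.16 Å long (bond order 0.26), C7-C9 is 2.70 Å long (0.18).

Where does the transition state lie? The transition state comes at 26% of the stretch of the path in which the bonds change. For the height of this saddle point, the calculation gives a barrier of 7.9 kcal/mol in electronic energy above the complex of the two partners at ωB97M-V/def2-TZVP//B3LYP-D3(BJ)/def2-SVP in the gas phase. Beside it stands a barrier of 4.0 kcal/mol in electronic energy above the complex of the two partners at B3LYP-D3(BJ)/def2-SVP in the gas phase. The blind forecast of 13.0 kcal/mol for the barrier in electronic energy above the complex of the two partners at B3LYP-D3(BJ)/def2-SVP in the gas phase lies 9.0 kcal/mol over the calculated value. Regarding the place of the saddle point on the way, the blind forecast that the transition state would be central does not hold: the two forming bonds have made 22% of their change in bond order at the transition state, on average: by that measure (under 40% early, over 60% late) it is early; where it lies on the way, in per cent of the stretch, is another measure.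

Do C7-C6 and C7-C9 change together or one after the other? The blind forecast that C7-C9 would change before C7-C6 along the path has the numbers leaning against it: they put C7-C6 ahead, though not by enough on every measure for a firm call. How many stages does the path run through? The forecast that the path would run in one stage does not hold: the path runs in two stages through a single transition state, with no minimum between them.

Attention now stays on C7-C6 and C7-C9. 98% into the stretch of the path in which the bonds change, the electronic energy at B3LYP-D3(BJ)/def2-SVP in the gas phase stands at 34.4 kcal/mol below the complex of the two partners; C7-C6 is 1.42 Å long (bond order 1.03), C7-C9 is 1.62 Å long (0.84). The path goes on beyond the point at 98% of that stretch: the energy there is still 20.0 kcal/mol above the minimum at the product end of the path. Overall the calculation gives a -54.4 kcal/mol reaction energy in electronic energy between the minima at the two ends of the path at B3LYP-D3(BJ)/def2-SVP in the gas phase.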